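`CCC(=O)[C@:8](C)([CH2:1][CH:5]=[CH2:3])[CH:6]=[CH2:7]>>CCC(=O)/[C:8](C)=[CH:6]\[CH2:7][CH2:3][CH:5]=[CH2:1]`

`CCOC(=O)[C@@:8](C)([CH2:1][CH:5]=[CH2:3])[CH:6]=[CH2:7]>>CCOC(=O)/[C:8](C)=[CH:6]\[CH2:7][CH2:3][CH:5]=[CH2:1]`

Taken from left to right as drawn, the one reaction is a Cope rearrangement and so is the other.

What stays the same in the propanoyl member and the ethoxycarbonyl member is the set of atoms at work: C1, C5, C3, C7, C6 and C8. On the left-hand side of each stands one open-chain molecule whose C8 is a quaternary carbon. C8 carries a methyl group, a vinyl group made up of C6 and C7, an allyl group made up of C1, C5 and C3, and the varied group. On the right-hand side stands one open chain again, with C8 joined to C6 by a double bond and a terminal double bond at its far end. The right-hand side has the new bond C3-C7, and C1-C8 is gone. C8-C6 rises to a double bond, and so does C5-C1. C6-C7 drops to a single bond, and so does C3-C5. The one group changed is propanoyl in the propanoyl member and ethoxycarbonyl in the ethoxycarbonyl member. On the left-hand side it sits on C8, the atom where C1-C8 breaks. On the right-hand side it sits on C8 too, now a carbon of the C8-C6 double bond.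

The structures of reactants and products were optimised once, in the gas phase, and both media use them; the level B3LYP-D3(BJ)/def2-SVP and electronic energy are common to the four reaction energies; which member has the lower, that is the more negative, reaction energy is said only for differences above 1.0 kcal/mol; one definition serves both members: right-hand side less left-hand side, taken between the reactant and the product, each at its lowest located minimum.

In the gas phase, -4.6 kcal/mol is computed as the reaction energy of the propanoyl member, -5.7 kcal/mol as that of the ethoxycarbonyl member; the ethoxycarbonyl member's reaction energy is the lower of the two, by 1.1 kcal/mol.

In a conductor-like polarizable continuum model of toluene the propanoyl member shows a reaction energy of -4.5 kcal/mol, the ethoxycarbonyl member one of -5.3 kcal/mol: too close to call, the difference being 0.8 kcal/mol.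

The difference, the ethoxycarbonyl member's reaction energy less the propanoyl member's, is what a formal exchange would cost or give: the ethoxycarbonyl member's reaction forwards together with the propanoyl member's backwards.

The shifts from the gas phase to the conductor-like model of toluene are +0.1 kcal/mol (the propanoyl member) and +0.4 kcal/mol (the ethoxycarbonyl member); that takes the difference from -1.1 kcal/mol to -0.8 kcal/mol: a change of 0.3 kcal/mol.

From 172 reactions of this class 218 pairs were formed and counted: the median shift of a reaction energy is 0.1 kcal/mol in size, the median change of a difference 0.2 kcal/mol; eight in ten differences change by 0.4 kcal/mol or less; ranking is possible in the gas phase for 157 pairs: in the conductor-like model of toluene the ranking comes out the same in 153, opposite in none, too close to call in 4; this pair was itself counted.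

If the pair is a new one of this class, estimate the difference in the conductor-like model of toluene by the one in the gas phase; eight times out of ten the two lie within 0.4 kcal/mol; in 153 of the 157 ranked pairs the lower member stays the same; for a single reaction energy the median shift, 0.1 kcal/mol, is not above the 0.2 kcal/mol by which a difference changes; the accuracy of the continuum model is not what these counts test.

This pair: a change of 0.3 kcal/mol in the difference, within the 0.4 kcal/mol that covers eight pairs in ten; the ranking that can be given in the gas phase, with the ethoxycarbonyl member lower, is too close to call in the conductor-like model of toluene.

How often such an estimate holds was counted on some computed cases of the class; for further cases it may hold less often.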